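The bonds to be made and broken, named by their atom labels, can be read from the labelled drawing: `N#Cc1cccc(-[c:9]2[n:3][n:8][n:4](-c3ccccc3)[n:6]2)c1>>N#Cc1cccc([C:9]#[N+:6][N-:4]c2ccccc2)c1.[N:3]#[N:8]`. The step drawn here, read from left to right, is a loss of dinitrogen from a 2-substituted tetrazole to a nitrile imine.

Two bonds break, C9-N3 and N4-N8, and no pair of atoms is newly joined on the product side. The left side of the drawing holds one molecule and the right side two, with no other reagent on either side. The reactant is a neutral tetrazole, a five-membered ring of one carbon and four nitrogens, and its ring order is C9, N3, N8, N4, N6. C9 is the ring's only carbon, and it carries a phenyl ring with a cyano group meta to the point of attachment. N4 carries a plain phenyl ring. N3 and N8 carry no substituent at all.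

Cutting C9-N3 and N4-N8 opens the ring at two places and gives two fragments. One fragment holds N3 and N8, and this is the dinitrogen molecule, neutral, with N3-N8 drawn as a triple bond. The other fragment is the nitrile imine, an open chain of C9, N6 and N4, with the cyano-bearing ring on C9 at one end and the plain phenyl ring on N4 at the other. In that chain C9-N6 is drawn as a triple bond, N6 bears a formal plus charge and N4 a formal minus charge, and the molecule as a whole is neutral.

Geometries, harmonic frequencies and energies are all computed at B3LYP-D3(BJ)/def2-SVP in the gas phase; a reaction energy here is the product side's energy less the reactant side's, taken between the separate, relaxed molecules of the two sides; the class is one in which one molecule becomes two. For this step the calculation gives a reaction energy of 22.9 kcal/mol in electronic energy and of 17.7 kcal/mol with zero-point energy: its correction is -5.2 kcal/mol. Zero-point energy is what vibrations hold even at absolute zero; where one molecule splits, some of its vibrations turn into translation and rotation of the two parts, which takes from the product side's zero-point energy. Over 8,144 computed steps of every class in which one molecule becomes two (up to 24 non-hydrogen atoms), -3.8 kcal/mol is the median correction, and from -5.0 kcal/mol to -2.4 kcal/mol lie four in five; a step of an unknown class can go by this: take 3.8 kcal/mol off its electronic reaction energy, give or take 1.4 kcal/mol. In this class by itself 274 steps are counted: a median correction of -5.2 kcal/mol, with four in five from -5.4 kcal/mol to -4.8 kcal/mol; the step told here stands inside that range. The reaction energy with zero-point energy of a further step of this class is estimated by its electronic reaction energy less 5.2 kcal/mol, the margin being 0.4 kcal/mol, as far as that range reaches from the median; such a margin covers the correction alone and says nothing of how accurate either reaction energy is. On this step the coarser rule gives 19.1 kcal/mol against 17.7 kcal/mol computed: 1.4 kcal/mol apart, inside the coarser rule's margin of 1.4 kcal/mol. With the class's median, 22.9 kcal/mol less 5.2 kcal/mol, the estimate for this step, 17.7 kcal/mol, meets the computed value to the tenth; of the two the class's rule lands nearer.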